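Start with what you can read off the drawing: `CS[CH:5]=[C:7]=O.CS[CH:9]=[C:1]=O>>CS[C@@H:5]1[C:7](=O)[C@H:9](SC)[C:1]1=O`. On the left, C5 and C9 each carry one hydrogen and a methylthio group, so in both partners sulfur sits directly on a reacting atom. Next to them stand C7 and C1, each double-bonded to that carbon and to an oxygen. And on the right? There stands a four-membered ring with two carbonyl groups and two methylthio groups. Reading across, C5-C1 forms, C7-C9 forms, and C5-C7 and C9-C1 each drop to a single bond. As drawn, from left to right, this step is a [2+2] cycloaddition of two ketenes to a cyclobutane-1,3-dione.

This step has a saddle point, and you can quote its barrier as several different numbers, all correct. How high is it, then? Which kind of energy do you mean, and from which zero do you count?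

Let us settle the convention: barriers are counted from the separated molecules; unless something else is named they are given in electronic energy, in the gas phase, at ωB97M-V/def2-TZVP//B3LYP-D3(BJ)/def2-SVP. The calculation gives a barrier of 19.0 kcal/mol in electronic energy above the separated molecules at ωB97M-V/def2-TZVP//B3LYP-D3(BJ)/def2-SVP in the gas phase. That bare electronic value is your start. What comes with zero-point energy? The step shows a barrier of 20.1 kcal/mol in electronic energy with zero-point energy above the separated molecules at ωB97M-V/def2-TZVP//B3LYP-D3(BJ)/def2-SVP in the gas phase. Enthalpy is next, and here you find a barrier of 19.6 kcal/mol in enthalpy above the separated molecules at ωB97M-V/def2-TZVP//B3LYP-D3(BJ)/def2-SVP in the gas phase. And free energy? The saddle point stands at a barrier of 32.8 kcal/mol in free energy (harmonic, 1 atm) above the separated molecules at ωB97M-V/def2-TZVP//B3LYP-D3(BJ)/def2-SVP in the gas phase. Treat the low modes after Grimme and you have a barrier of 33.5 kcal/mol in free energy (low modes after Grimme, 1 atm) above the separated molecules at ωB97M-V/def2-TZVP//B3LYP-D3(BJ)/def2-SVP in the gas phase.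

Now the standard state. A standard state fixes the reference at which each species is counted, and for dissolved species that reference is a fixed concentration in place of a fixed pressure. For the harmonic treatment this gives a barrier of 31.0 kcal/mol in free energy (harmonic, 1 M) above the separated molecules at ωB97M-V/def2-TZVP//B3LYP-D3(BJ)/def2-SVP in the gas phase. With the low modes after Grimme you have a barrier of 31.6 kcal/mol in free energy (low modes after Grimme, 1 M) above the separated molecules at ωB97M-V/def2-TZVP//B3LYP-D3(BJ)/def2-SVP in the gas phase.

Up to here, every count began at the separated pair. What about the complex that the two partners form? Counted from there, the saddle point has a barrier of 22.1 kcal/mol in electronic energy above the complex of the two partners at ωB97M-V/def2-TZVP//B3LYP-D3(BJ)/def2-SVP in the gas phase. In free energy, the same zero gives a barrier of 25.3 kcal/mol in free energy (harmonic, 1 M) above the complex of the two partners at ωB97M-V/def2-TZVP//B3LYP-D3(BJ)/def2-SVP in the gas phase.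

How far apart do those two zeros lie? Counted from the complex of the two partners the barrier in electronic energy at B3LYP-D3(BJ)/def2-SVP in the gas phase is 5.1 kcal/mol higher than counted from the separated molecules. Keep basis-set superposition in mind: with a double-zeta basis, partners that sit close use each other's basis functions, so the complex and the saddle point both come out a few kcal/mol too low relative to the separated molecules.

Where does the step lead? The step has a reaction energy in electronic energy between the minima at the two ends of the path at B3LYP-D3(BJ)/def2-SVP in the gas phase that comes to -19.9 kcal/mol. It has a reaction energy in electronic energy between the minima at the two ends of the path at ωB97M-V/def2-TZVP//B3LYP-D3(BJ)/def2-SVP in the gas phase that comes to -21.0 kcal/mol.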